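On seeing the structures, the forecaster thought of an allyl group moving from sulfur to carbon. The starting material is `C=CCSC(=C)C(F)(F)F`, with labels `FC(F)(F)[C:8]([S:2][CH2:3][CH:7]=[CH2:9])=[CH2:4]`, and the product is `[CH2:3]=[CH:7][CH2:9][CH2:4][C:8](=[S:2])C(F)(F)F`. In the starting material S2 carries an allyl group through C3 and is also bonded to C8, the carbon that bears the trifluoromethyl group and the methylene end C4. In the product the allyl group hangs on C4 through C9, and sulfur is doubly bonded to C8. S2-C3 breaks. C4-C9 forms. C8-S2 rises to a double bond, as does C3-C7. C4-C8 drops to a single bond, as does C7-C9. The reacting atoms S2, C3, C7, C9, C4 and C8 make up a ring of six atoms at the transition state, and the path treated here is the boat.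

The forecaster reasoned that a boat should cost more than a chair. It reasoned that the bond from sulfur to the allyl carbon is long and weak, and that the double bond to sulfur made in its place is only moderately strong, so the climb should stay moderate. The forecaster expected the trifluoromethyl group to bring the barrier down slightly. For the geometry, the forecaster pictured the bond to sulfur as stretched beyond its normal value, with the new bond between the two carbon ends expected to be only partly made. The forecaster thought that starting material and thioketone should be close in stability, so that the saddle point should be central.

Now to what the optimised structures have. The saddle point carries a single imaginary frequency of 377i cm-1. The new bond comes in with C4-C9 at 2.16 Å at the transition state, against C4-C9 at 1.55 Å at the product end of the path. On that distance, the blind forecast of 2.20 Å for C4-C9 at the transition state came out 0.04 Å too long, which counts as a hit. The bond that is given up starts with S2-C3 at 1.85 Å at the reactant end of the path and is found as S2-C3 at 2.43 Å at the transition state. The forecast of 2.40 Å for S2-C3 came out 0.03 Å too short, which counts as a hit.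

A word on conventions for the energies: barriers are counted from the minimum at the reactant end of the path; unless something else is named they are given in electronic energy, in the gas phase, at ωB97M-V/def2-TZVP//B3LYP-D3(BJ)/def2-SVP. The two ends of the path are separated by a reaction energy of -0.7 kcal/mol in electronic energy between the minima at the two ends of the path at ωB97M-V/def2-TZVP//B3LYP-D3(BJ)/def2-SVP in the gas phase. The climb to the boat saddle point comes out as a 28.9 kcal/mol barrier in electronic energy above the minimum at the reactant end of the path at ωB97M-V/def2-TZVP//B3LYP-D3(BJ)/def2-SVP in the gas phase. As for the height, the blind forecast of 30.0 kcal/mol for the barrier in electronic energy above the minimum at the reactant end of the path at ωB97M-V/def2-TZVP//B3LYP-D3(BJ)/def2-SVP in the gas phase came out 1.1 kcal/mol too high, which counts as a hit.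

What remains is where on the path the saddle point lies. For this, bond orders are Wiberg bond orders in the IAO basis and charges are IAO charges, at B3LYP-D3(BJ)/def2-SVP. The calculation finds a bond order of 0.42 for C4-C9 at the transition state and a bond order of 0.40 for S2-C3. Around the rest of the ring there are a bond order of 1.42 for C8-S2, a bond order of 1.50 for C3-C7 and a bond order of 1.45 for C4-C8, and the sixth link shows a bond order of 1.43 for C7-C9. In terms of progress, C4-C9 has covered 43% of the way to its product bond order, while S2-C3 has covered 58% of the way to its product bond order. On average the two forming and breaking bonds stand at 51% of their change in bond order. The ring as a whole shows a synchronicity of 0.85 at the transition state, and along the path the bonds change in one stage. Regarding the position of the saddle point, the blind forecast that the transition state would be central holds: the saddle point is central.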